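Let us put on the board what the forecaster could see, and what not. It had the two drawn structures and the list of bonds that change. The reactant `C(O/[CH:5]=[N:1]/[H])[CH:8]=[O:6]` stands on the left of the board. The product `C(O[C:5]#[N:1])[CH2:8][OH:6]` stands on the right. It had none of the calculated lengths, bond orders or energies.

We read the structures ourselves. In the reactant H5 sits on C5 and H1 sits on N1, and C5 and N1 share a double bond. A tether of one oxygen and one methylene group joins C5 to the aldehyde carbon C8, which carries O6. In the product the former H5 is on C8 and the former H1 is on O6. Two bonds to hydrogen break, C5-H5 and N1-H1, and two form, C8-H5 and O6-H1. The six reacting atoms, C5, H5, C8, O6, H1 and N1, make up a ring at the transition state.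

Now the forecaster's reasoning. The forecaster pictured both hydrogens shifting in one motion. It reasoned that H5 should go over like a hydride and that H1 should go over like a proton. The forecaster thought that the short tether would add to the cost of breaking a strong bond from carbon to hydrogen, and it expected a large barrier on that account. The forecaster judged that the new triple bond and the hydrogenated aldehyde would roughly pay for the two lost bonds, so it expected a central transition state. The forecaster thought that the proton on nitrogen would be the hydrogen that shifts with greater ease, and it expected N1-H1 to be stretched somewhat less than C5-H5.

The data set of Grambow, Pattanaik and Green gives the saddle point and the energies at B97-D3/def2-mSVP: electronic energies in the gas phase, each side as the set optimised it. Ours, at B3LYP-D3(BJ)/def2-SVP on the set's geometries, are the bond orders (Wiberg, IAO basis), the IAO charges and any energy named at that level. The set checked that the motion of the imaginary mode fits the bonds that change, and it reports no path followed down from the saddle point.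

We turn to the bonds that break. The calculation gives C5-H5 at 1.10 Å in the reactant and N1-H1 at 1.02 Å. At the saddle point it gives C5-H5 at 1.42 Å at the transition state and N1-H1 at 1.16 Å. For the bonds that form it gives C8-H5 at 1.31 Å and O6-H1 at 1.52 Å. On the bond orders of the breaking pair: the bond order of N1-H1 at the transition state, 0.62, is larger than that of C5-H5, 0.37. On the forming pair: the bond order of C8-H5 at the transition state, 0.52, is larger than that of O6-H1, 0.25. How far has each hydrogen come? For H5, C5-H5 has made 60% of its change in bond order at the transition state, and C8-H5 has made 55% of its change in bond order. For H1, N1-H1 has made 32% of its change in bond order, and O6-H1 has made 30% of its change in bond order. Over all four, the four forming and breaking bonds have made 44% of their change in bond order on average.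

Then the energies. The calculation gives a barrier above the reactant that comes to 82.0 kcal/mol. Between the two sides it gives a 13.7 kcal/mol reaction energy. For the way back it gives a 68.3 kcal/mol reverse barrier above the product. At this level the reaction energy lies uphill of the rough balance that the forecaster expected between bonds gained and lost.

Now the verdicts, item by item. On the bond from carbon to hydrogen: the blind forecast of 1.35 Å for C5-H5 at the transition state was 0.07 Å too short, which counts as a hit. On the bond from nitrogen to hydrogen: the forecast of 1.25 Å for N1-H1 was 0.09 Å too long, which counts as a hit. On the position of the transition state: the blind forecast that the transition state would be central holds: the transition state is central. On the barrier: the blind forecast of 45.0 kcal/mol for the barrier was 37.0 kcal/mol too low.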